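Bonds to make and break, by label, in `CC(O)[CH:3](C)C[CH2:1][OH:9]>>CC(O)[C:3]1(C)C[CH2:1]1.[OH2:9]`: C3-C1, O9-H3, C3-H3, C1-O9. Sorted by what happens to the bonds, this step stands with steps that start from one molecule, from two public data sets, recomputed alike, in which likewise a carbon-carbon bond forms, a hydrogen-oxygen bond forms, a carbon-hydrogen bond breaks and a carbon-oxygen bond breaks. Of a structure only the changing bonds, and which of them have an atom in common, decide on membership; 10 non-hydrogen atoms is the largest member's size.

The reactant is one open-chain diol with a five-carbon backbone. At one end of the chain sits C1, a methylene carbon bearing the hydroxyl oxygen O9, which makes this end a primary alcohol. Next along the chain comes an unlabelled methylene carbon, then C3. C3 bears a methyl group, the hydrogen H3 and a side carbon that carries the second hydroxyl group and a terminal methyl group. C1 and C3 are separated by that one methylene carbon, so a bond between them closes a ring of three carbons. On the other side of the ledger, C3-H3 breaks and C1-O9 breaks, while O9-H3 forms, and the oxygen ends up with both of its hydrogens as water. At the saddle point, the reacting atoms C3, H3, O9 and C1 form a ring of four atoms. The organic product is a cyclopropane whose new bond is C3-C1: C3 is now a quaternary ring carbon with no hydrogen on it, and C1 is a ring methylene carbon with no oxygen on it.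

Counted from the minimum at the reactant end of the path: electronic energies, gas phase, geometries from B3LYP-D3(BJ)/def2-SVP throughout. +2.1 kcal/mol: by so much this step's barrier moves from B3LYP-D3(BJ)/def2-SVP, 95.5 kcal/mol, to ωB97M-V/def2-TZVP, 97.6 kcal/mol. The 37 steps of its class computed alike show +2.1 kcal/mol in the median for that change, eight of ten between +0.9 kcal/mol and +3.9 kcal/mol: this step lies inside that span. The barrier at ωB97M-V/def2-TZVP of a next step computed alike is estimated by its barrier at B3LYP-D3(BJ)/def2-SVP with the class's median added, give or take 1.8 kcal/mol: the sum lay that near in eight of ten or more of the steps counted. With nothing added this step's barriers at B3LYP-D3(BJ)/def2-SVP and at ωB97M-V/def2-TZVP lie 2.1 kcal/mol apart; adding the median gives 97.6 kcal/mol and leaves 0.0 kcal/mol: within the allowance. This step belongs to the 37 steps counted.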